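`c1c[c:6]([S@@+:3]([CH2-:2])[CH2:7][CH3:5])ccn1`

One bond has to be made and two have to be broken: H5-C2 forms, H5-C5 breaks and C7-S3 breaks. We write the step on the board: `c1c[c:6]([S@@+:3]([CH2-:2])[CH2:7][CH3:5])ccn1>>c1c[c:6]([S:3][CH3:2])ccn1.[CH2:7]=[CH2:5]`. As drawn, from left to right, this step is an alpha',beta elimination of a free sulfonium ylide over five centres, the ylide carbon taking the beta hydrogen, giving an alkene and a sulfide.

Let us read the left side atom by atom. S3 carries three carbons and the formal positive charge. One of the three is C6, the ring carbon of the pyridine. The second is C2, a methylene carbon with the formal negative charge. The third is C7, the methylene end of the ethyl group. Next to C7 stands C5, the methyl end of that group, and H5 is one of the three hydrogens on C5.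

Now the right side. C2 has become a methyl carbon, with the former H5 as its third hydrogen, and it is still bound to S3. S3 keeps C2 and C6, and the formal charges are gone. C7 and C5 have left as ethylene, and C5-C7 rises to a double bond.

To follow the path we need two conventions. Unless something else is named, an energy here is an electronic energy at B3LYP-D3(BJ)/def2-SVP in the gas phase, and a barrier is counted from the minimum at the reactant end of the path. The bond orders are of Wiberg's kind, in the IAO basis.

We put our eyes on H5, held between C5 and C2, and on C7 beside S3: at 50% of the stretch of the path in which the bonds change the electronic energy at B3LYP-D3(BJ)/def2-SVP in the gas phase is 9.7 kcal/mol above the minimum at the reactant end of the path, with H5-C2 at 1.93 Å (bond order 0.14), H5-C5 at 1.15 Å (0.81), C7-S3 at 2.26 Å (0.50).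

Where on this stretch does the transition state lie? The transition state lies at 61% of the stretch of the path in which the bonds change. How high does it stand? The calculation gives an 11.2 kcal/mol barrier in electronic energy above the minimum at the reactant end of the path at B3LYP-D3(BJ)/def2-SVP in the gas phase. Right beside it we write a 20.6 kcal/mol barrier in electronic energy above the minimum at the reactant end of the path at ωB97M-V/def2-TZVP//B3LYP-D3(BJ)/def2-SVP in the gas phase. How far have the three bonds come at that saddle point? The three forming and breaking bonds have made 37% of their change in bond order at the transition state, on average: by that measure (under 40% early, over 60% late) it is early; where it lies on the way, in per cent of the stretch, is another measure.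

Do H5-C5 and H5-C2 change together, or one after the other? Along the path H5-C5 and H5-C2 change together. H5-C2 reaches half of its change at 68% of the stretch of the path in which the bonds change, and H5-C5 reaches half of its change at 68% of that stretch. What of the bond between C7 and sulfur, C7-S3? C7-S3 reaches half of its change at 58% of that stretch. Where does it stand against H5-C2 at the saddle point? At the transition state, C7-S3 is further along than H5-C2. And against H5-C5? At the transition state, H5-C5 is less advanced than C7-S3.

We look once more at H5, now beside C2, and at C7: at 99% of the stretch of the path in which the bonds change the electronic energy at B3LYP-D3(BJ)/def2-SVP in the gas phase is 22.0 kcal/mol below the minimum at the reactant end of the path, with H5-C2 at 1.10 Å (bond order 0.91), H5-C5 at 2.08 Å (0.04), C7-S3 at 2.65 Å (0.08). The point at 99% of that stretch is not the path's end: its energy stands 13.7 kcal/mol above the minimum at the product end of the path. The step as drawn carries a reaction energy in electronic energy between the minima at the two ends of the path at B3LYP-D3(BJ)/def2-SVP in the gas phase that comes to -35.7 kcal/mol.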